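Let us put the reaction on the board: `C1C[C:6](=[CH2:1])[C:9]1=[CH2:5].COC(=O)OC[CH:8]=[O:2]>>COC(=O)OC[C@@H:8]1[CH2:5][C:9]2=[C:6](CC2)[CH2:1][O:2]1`.

The forecaster reasoned that the four-membered ring would lock the diene in its reactive arrangement. As drawn, from left to right, this step is a hetero-Diels-Alder reaction of a diene with a heterodienophile. Partner A is `[CH2:5]=[C:9]1CC[C:6]1=[CH2:1]`, which bears C1, C5, C6 and C9, and partner B is `COC(=O)OC[CH:8]=[O:2]`, which bears O2 and C8.

Let us read the drawing before anything else. C1 and C5 are the two methylene ends of the diene, and C6 and C9 are its inner carbons, both members of the four-membered ring. C8 is the aldehyde carbon, O2 is its oxygen, and C8 also carries the methylene of the carbonate side chain. In the drawn product a six-membered ring runs through C1, C6, C9, C5, C8 and O2, and it shares C6 and C9 with the four-membered ring. Two bonds form, C5-C8 and C1-O2. C9-C6 rises to a double bond, while C5-C9, C6-C1 and C8-O2 each drop to a single bond.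

Now we follow the forecaster from these structures. The forecaster reasoned that the carbonyl would be polarized, with C8 as its electrophilic end and the diene termini as nucleophilic. The forecaster expected C5-C8 to be the shorter forming bond at the transition state. It reasoned that the carbonate-bearing methylene would make the aldehyde somewhat more electrophilic than a plain alkyl aldehyde. That should ease the climb a little. The forecaster argued that the rigid diene would pay no conformational penalty, while an aldehyde with no catalyst and no strong activation would still have a real climb to pay for. The forecaster judged that these effects together would fix a figure for the electronic barrier. It reasoned that both new bonds would be partly formed and that neither would be near its final length. The forecaster concluded that the transition state would be central.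

We turn to the calculation and to the saddle point itself, where the reacting atoms form a ring of six atoms in the endo approach.

On the carbon side, the optimised structure has C5-C8 at 1.98 Å at the transition state. The forecast of 2.08 Å for C5-C8 proved 0.10 Å too long, which counts as a hit.

On the oxygen side, the calculation places C1-O2 at 2.08 Å. The forecast of 2.22 Å for C1-O2 proved 0.14 Å too long, which counts as a hit.

For scale we write beside these C5-C8 at 1.55 Å at the product end of the path and C1-O2 at 1.43 Å.

How far have the bonds come? By bond order is meant the Wiberg bond order in the IAO basis, by charge the IAO charge, at B3LYP-D3(BJ)/def2-SVP. The bond order of C5-C8 at the transition state, 0.52, is larger than that of C1-O2, 0.34. In the diene framework we read a bond order of 1.35 for C9-C6 at the transition state, a bond order of 1.36 for C5-C9 and a bond order of 1.48 for C6-C1. The carbonyl shows a bond order of 1.42 for C8-O2. C5-C8 stands at 52% of its change in bond order, and C1-O2 stands at 35% of its change in bond order. On average the two forming bonds stand at 44% of their change in bond order, with a synchronicity of 0.80 at the transition state. The blind forecast that the transition state would be central holds: this is a central transition state. Over its whole length, the path has a single stage.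

What about the electrons? Partner A has given up 0.24 e of charge at the transition state, and partner B has taken up 0.24 e of charge at the transition state. At C1 we set -0.31 e on C1 at the reactant end of the path beside -0.14 e on C1 at the transition state. At O2 we set -0.38 e on O2 at the reactant end of the path beside -0.47 e on O2 at the transition state. For the frontier orbitals of the separate partners, the gap from the HOMO of partner B to the LUMO of partner A at B3LYP-D3(BJ)/def2-SVP, 6.2 eV, is larger than the gap from the HOMO of partner A to the LUMO of partner B at B3LYP-D3(BJ)/def2-SVP, 5.2 eV.

That leaves the energies. Unless something else is named, barriers are counted from the separated molecules and given in electronic energy, in the gas phase, at ωB97M-V/def2-TZVP//B3LYP-D3(BJ)/def2-SVP. The step as a whole comes with a reaction energy that comes to -24.7 kcal/mol between the separate, relaxed molecules of the two sides, in electronic energy at ωB97M-V/def2-TZVP//B3LYP-D3(BJ)/def2-SVP in the gas phase.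

We can split the climb at the saddle point into distortion and interaction. The 25.5 kcal/mol of electronic energy to distort partner A, the 19.3 kcal/mol of electronic energy to distort partner B and the electronic interaction energy of -28.5 kcal/mol between them add up to the barrier of 16.3 kcal/mol in electronic energy above the separated molecules at B3LYP-D3(BJ)/def2-SVP in the gas phase.

Our last figure on the board is a barrier that comes to 22.7 kcal/mol above the separated molecules, in electronic energy at ωB97M-V/def2-TZVP//B3LYP-D3(BJ)/def2-SVP in the gas phase. The blind forecast of 24.0 kcal/mol for the barrier in electronic energy above the separated molecules at ωB97M-V/def2-TZVP//B3LYP-D3(BJ)/def2-SVP in the gas phase proved 1.3 kcal/mol too high, which counts as a hit.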